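`C[B:7](c1ccoc1)[CH2:3][C:6]#[N:2]`

We start with what stands on the board. B7 carries three groups: a methyl group, a furan ring and the methylene carbon C3. C3 in turn bears the cyano group, with C6 triple-bonded to N2. The step we want to follow is `C[B:7](c1ccoc1)[CH2:3][C:6]#[N:2]>>C[B:7](c1ccoc1)[N:2]=[C:6]=[CH2:3]`.

Reading the two sides, B7-N2 forms and B7-C3 breaks. C3-C6 gains double-bond character, and the product ends in a chain of two cumulated double bonds.

The step drawn here, read from left to right, is a 1,3 shift of boron from carbon to nitrogen in alpha-boryl nitriles.

From the structures alone, the forecaster expected the geometry to be the main problem. It reasoned that the lone pair on N2 would point away from C3 and that the chain would have to bend considerably to let boron reach it. The forecaster judged that the bond to be broken would be a reasonably strong one. It argued that the furan ring would donate some density to boron and would raise the barrier a little.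

For the end of the step, the forecaster reasoned that a triple bond and a single bond would give way to two double bonds of lower total strength. It expected the new bond to nitrogen to be stronger than the bond it replaces, and it expected donation from the nitrogen lone pair to compensate in part. The forecaster concluded that this compensation would be incomplete, so that the product should lie above the reactant.

Let us fix our terms: here the level is ωB97M-V/def2-TZVP//B3LYP-D3(BJ)/def2-SVP in the gas phase, energies are told in electronic energy and a barrier is measured from the reactant at its lowest located minimum, save where something else is named.

For the saddle point, the calculation gives a barrier that comes to 30.8 kcal/mol in electronic energy above the reactant at its lowest located minimum at ωB97M-V/def2-TZVP//B3LYP-D3(BJ)/def2-SVP in the gas phase. The blind forecast of 30.0 kcal/mol for the barrier in electronic energy above the reactant at its lowest located minimum at ωB97M-V/def2-TZVP//B3LYP-D3(BJ)/def2-SVP in the gas phase was 0.8 kcal/mol too low, which counts as a hit.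

Now we walk through the kinds of energy. Zero-point energy is the vibrational energy that a molecule keeps even in its lowest vibrational state. With that term included, we write a barrier that comes to 30.0 kcal/mol in electronic energy with zero-point energy above the reactant at its lowest located minimum at ωB97M-V/def2-TZVP//B3LYP-D3(BJ)/def2-SVP in the gas phase. At B3LYP-D3(BJ)/def2-SVP in the gas phase, electronic energy with zero-point energy in place of electronic energy moves the barrier, counted from the reactant at its lowest located minimum, by 0.8 kcal/mol: the two values count as about the same.

Enthalpy comes next, with a barrier that comes to 29.4 kcal/mol in enthalpy above the reactant at its lowest located minimum at ωB97M-V/def2-TZVP//B3LYP-D3(BJ)/def2-SVP in the gas phase. At B3LYP-D3(BJ)/def2-SVP in the gas phase, enthalpy in place of electronic energy lowers the barrier, counted from the reactant at its lowest located minimum, by 1.4 kcal/mol.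

Free energy brings a barrier that comes to 32.0 kcal/mol in free energy (harmonic, 1 atm) above the reactant at its lowest located minimum at ωB97M-V/def2-TZVP//B3LYP-D3(BJ)/def2-SVP in the gas phase. Treating the low modes separately leads us to a barrier that comes to 31.2 kcal/mol in free energy (low modes after Grimme, 1 atm) above the reactant at its lowest located minimum at ωB97M-V/def2-TZVP//B3LYP-D3(BJ)/def2-SVP in the gas phase. At B3LYP-D3(BJ)/def2-SVP in the gas phase, free energy (low modes after Grimme, 1 atm) in place of electronic energy moves the barrier, counted from the reactant at its lowest located minimum, by 0.4 kcal/mol: the two values count as about the same.

Changing the standard state leaves us with a barrier that comes to 31.2 kcal/mol in free energy (low modes after Grimme, 1 M) above the reactant at its lowest located minimum at ωB97M-V/def2-TZVP//B3LYP-D3(BJ)/def2-SVP in the gas phase. For the harmonic treatment, the same change gives a barrier that comes to 32.0 kcal/mol in free energy (harmonic, 1 M) above the reactant at its lowest located minimum at ωB97M-V/def2-TZVP//B3LYP-D3(BJ)/def2-SVP in the gas phase.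

Where does the count start? The minimum at the reactant end of the path is a starting point of its own, and from there the calculation has a barrier that comes to 30.8 kcal/mol in electronic energy above the minimum at the reactant end of the path at ωB97M-V/def2-TZVP//B3LYP-D3(BJ)/def2-SVP in the gas phase.

Now we turn to where the step leads. The path ends with a reaction energy of 3.0 kcal/mol in electronic energy between the minima at the two ends of the path at ωB97M-V/def2-TZVP//B3LYP-D3(BJ)/def2-SVP in the gas phase. The geometry calculation has a reaction energy of -4.0 kcal/mol in electronic energy between the minima at the two ends of the path at B3LYP-D3(BJ)/def2-SVP in the gas phase. The two species show a reaction energy of 2.7 kcal/mol in electronic energy between the reactant and the product, each at its lowest located minimum at ωB97M-V/def2-TZVP//B3LYP-D3(BJ)/def2-SVP in the gas phase. The blind forecast of 5.0 kcal/mol for the reaction energy in electronic energy between the reactant and the product, each at its lowest located minimum at ωB97M-V/def2-TZVP//B3LYP-D3(BJ)/def2-SVP in the gas phase was 2.3 kcal/mol too high.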